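Which bonds have to be made and broken in `FC(F)(F)c1ccc([C:1]2=[CH:5][C@H:2]3O[C@@H:3]2[CH:8]=[CH:4]3)cc1>>FC(F)(F)c1ccc([C:1]#[CH:5])cc1.o1[cH:2][cH:4][cH:8][cH:3]1`?

Two bonds have to break, C2-C5 and C3-C1. Every atom pair bonded on the product side is already bonded in the reactant. The step drawn here, read from left to right, is a retro-Diels-Alder loss of an alkyne from a 7-oxanorbornadiene to a furan.

The reactant is a bicycle: a six-membered ring of carbon atoms spanned by one oxygen bridge. That oxygen joins C2 to C3, the two bridgehead carbons, and each of these carries one hydrogen. C2 is bonded to C5 and C4, and C3 is bonded to C1 and C8. Two bridges of two carbons run between the bridgeheads. One consists of C4 and C8, each with one hydrogen, joined by a double bond. The other consists of C1 and C5, also joined by a double bond. C5 carries one hydrogen, and C1 carries a benzene ring with the trifluoromethyl group in the para position.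

The product side has two separate molecules. One is the alkyne, in which C1-C5 is drawn as a triple bond, with the benzene ring on C1 and a hydrogen on C5 at the open end. The other is furan, a five-membered ring of one oxygen and four carbons. Its atoms run oxygen, C2, C4, C8, C3. In it C2-C4 rises to a double bond, C8-C3 rises to a double bond, and C4-C8 drops to a single bond.

The comparison is of electronic energies in the gas phase; by reaction energy is meant the difference between the separate, relaxed molecules of the two sides; the two levels differ in how the energy is computed, not in the structures: the geometries are those of B3LYP-D3(BJ)/def2-SVP. For this step the calculation gives a reaction energy of 9.9 kcal/mol at M06-2X/def2-TZVP and of 14.4 kcal/mol at ωB97M-V/def2-TZVP: the reaction energy shifts by +4.5 kcal/mol. Over 242 counted steps of this class, the shift has its median at +4.5 kcal/mol; +3.7 kcal/mol to +5.5 kcal/mol holds eight of ten; this step is among those counted and lies inside that span. As to a further step of the class, the estimate of the reaction energy at ωB97M-V/def2-TZVP is the value at M06-2X/def2-TZVP plus 4.5 kcal/mol; 1.0 kcal/mol is the margin, as far as that span reaches from the median; such a margin covers the move from one level to the other and says nothing of the error left at the second. Worked on this step, 9.9 kcal/mol plus 4.5 kcal/mol makes 14.4 kcal/mol: the value at ωB97M-V/def2-TZVP, to the tenth.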